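`C[C:4](=O)[O:1]/[CH:6]=[N:8]/Cc1ccccc1`

You have an acetyl group on O1 here, with C4 as its carbonyl carbon, a benzyl group on N8, and one hydrogen on C6, all in this labelled reaction: `C[C:4](=O)[O:1]/[CH:6]=[N:8]/Cc1ccccc1>>C[C:4](=O)[N:8](Cc1ccccc1)[CH:6]=[O:1]`. The step drawn here, read from left to right, is a Mumm rearrangement. What is the molecule on the left? It is an imine: C6 and N8 share a double bond, and O1 links C6 to the acetyl group. And the molecule on the right? It is an imide: N8 stands between two carbonyl carbons, C4 of the acetyl group and C6, now a formyl carbon. Each side is one molecule, and the two are isomers: count the atoms and you find the same set on both sides. No atom enters from outside, and none leaves. Which bond is new on the product side? N8-C4 forms, joining the nitrogen to the acetyl group. Which bond is gone? O1-C4 breaks, which detaches the acetyl group from the oxygen that it holds on the left. And what do you see at C6? C6-O1 rises to a double bond, which makes O1 the formyl oxygen, and C6-N8 drops to a single bond. Both reaction energies are taken between the reactant and the product, each at its lowest located minimum, the reactant side's energy being taken off the product side's; the level is B3LYP-D3(BJ)/def2-SVP in the gas phase, for geometries and harmonic frequencies too; the class is one in which one molecule becomes another. This step has an electronic reaction energy of -19.7 kcal/mol; with zero-point energy it stands at -18.7 kcal/mol: a correction of +1.0 kcal/mol. Every vibration keeps some energy even at absolute zero, its zero-point energy; no molecule is gained or lost here, so the correction reflects stiffer or softer vibrations, not more or fewer of them. Across all classes, over 14,077 computed steps in which one molecule becomes another (none larger than 26 non-hydrogen atoms), around a median of 0.0 kcal/mol, four in five of the corrections lie from -0.9 kcal/mol to +1.8 kcal/mol; for a step whose class is not counted, that gives: the electronic reaction energy as it stands, margin 1.8 kcal/mol. Set apart as this class, 147 counted steps show a median correction of +0.9 kcal/mol, with +0.4 kcal/mol to +1.1 kcal/mol for four in five; this step's own correction lies inside that range. For a further step of the class: add 0.9 kcal/mol to its electronic reaction energy to obtain the one with zero-point energy; margin 0.5 kcal/mol, as far as that range reaches from the median; the two margins come from how far the corrections scatter; the error of the level itself is in neither. This step by the coarser rule: -19.7 kcal/mol unchanged, against -18.7 kcal/mol from the calculation, a gap of 1.0 kcal/mol, inside that rule's margin of 1.8 kcal/mol. With the class known, -19.7 kcal/mol plus 0.9 kcal/mol comes to -18.8 kcal/mol, which leaves 0.1 kcal/mol to the computed -18.7 kcal/mol, inside the class's margin of 0.5 kcal/mol; of the two the class's rule lands nearer.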